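`Cl[C:3]1=[CH:7][CH:8]=[CH:9]C1.FC(F)(F)[CH:5]=[O:4]>>FC(F)(F)[C@H:5]1[C@H:9]2C[C@:3](Cl)([CH:7]=[CH:8]2)[O:4]1`

`C[C:3]1=[CH:7][CH:8]=[CH:9]C1.FC(F)(F)[CH:5]=[O:4]>>C[C@@:3]12C[C@@H:9]([CH:8]=[CH:7]1)[C@H:5](C(F)(F)F)[O:4]2`

The two reactions drawn here belong to one class: read from left to right, each is a hetero-Diels-Alder reaction of a diene with a heterodienophile.

The chloro member and the methyl member share their heterodienophile, an aldehyde in which C5 carries a trifluoromethyl group and a double bond to O4. They also share the frame of the diene, a cyclopentadiene ring of five carbons with double bonds C3-C7 and C8-C9, a single bond C7-C8, and a methylene group linking C9 back to C3. The bonding changes are the same in both reactions. Two bonds form, C9-C5 and C3-O4, and none breaks. C5-O4 drops to a single bond, C7-C3 drops to a single bond, C9-C8 drops to a single bond, and C8-C7 rises to a double bond. The one group that is changed stands on C3: a chlorine atom in the chloro member, a methyl group in the methyl member. C3 is a terminus of the diene and an atom of the new bond C3-O4, so the changed group sits directly on a reacting atom. Each product is bicyclic: a six-membered ring of C3, C7, C8, C9, C5 and O4, bridged between C3 and C9 by the methylene group. In it, C5 bears the trifluoromethyl group, and C3 bears O4 and the chlorine atom or the methyl group.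

The geometries come from B3LYP-D3(BJ)/def2-SVP for both levels; the zero of both barriers is the separated molecules; the numbers compared are electronic energies in the gas phase; which barrier is the lower is said only for gaps over 1.0 kcal/mol. The chloro member comes to a barrier of 7.4 kcal/mol at B3LYP-D3(BJ)/def2-SVP, the methyl member to one of 4.1 kcal/mol: the two lie 3.3 kcal/mol apart, and the methyl member has the lower barrier. At B3LYP-D3(BJ)/def2-TZVP the barrier is 12.0 kcal/mol for the chloro member and 8.6 kcal/mol for the methyl member; the methyl member's is the lower by 3.4 kcal/mol. The chloro member's barrier moves by +4.6 kcal/mol from B3LYP-D3(BJ)/def2-SVP to B3LYP-D3(BJ)/def2-TZVP, the methyl member's by +4.5 kcal/mol; the methyl member's barrier less the chloro member's makes a gap of -3.3 kcal/mol before the change and of -3.4 kcal/mol after, a move of 0.1 kcal/mol. With 509 pairs of 516 reactions of this class counted, 3.8 kcal/mol is the median size of a barrier's move and 0.3 kcal/mol that of a gap's; eight of ten gaps move by 0.9 kcal/mol or less; where the gap is called at B3LYP-D3(BJ)/def2-SVP, in 357 pairs, the order holds at B3LYP-D3(BJ)/def2-TZVP in 334, turns in 1 and is too close to call in 22; this pair is among those counted. Should a further pair of this class come up, take the gap at B3LYP-D3(BJ)/def2-SVP as the estimate of the gap at B3LYP-D3(BJ)/def2-TZVP, usually to within 0.9 kcal/mol; a barrier by itself moves by 3.8 kcal/mol in the median, at least twice as far as a gap (0.3 kcal/mol); none of these numbers says how accurate either level is. Worked on this pair: a move of 0.1 kcal/mol, within the allowance of 0.9 kcal/mol; the order of the two holds, with the methyl member the lower at B3LYP-D3(BJ)/def2-SVP as at B3LYP-D3(BJ)/def2-TZVP.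

How often such an estimate holds was counted on some computed cases of the class; for further cases it may hold less often.

The members are compared by their exo transition states, and the endo ones are left out.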